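`COC[N:9]=[N+:2]=[N-:4].C/[CH:1]=[CH:3]\[N+](=O)[O-]>>COC[N:9]1[N:2]=[N:4][C@H:3]([N+](=O)[O-])[C@@H:1]1C`

`CC(C)[N:9]=[N+:2]=[N-:4].C/[CH:1]=[CH:3]\[N+](=O)[O-]>>CC(C)[N:9]1[N:2]=[N:4][C@H:3]([N+](=O)[O-])[C@@H:1]1C`

The pair shown is made of two reactions of a single class: from left to right as drawn, a 1,3-dipolar cycloaddition of an azide to an alkene each time.

The methoxymethyl member and the isopropyl member share their alkene, in which C1 carries a methyl group and C3 a nitro group, and both have the azide chain N9, N2, N4. On the left-hand side of each reaction stand two separate molecules, this alkene and an azide; on the right-hand side stands one molecule with a ring of five atoms, which runs N9, N2, N4, C3, C1. The right-hand side has two bonds that the left-hand side lacks: N9-C1 and N4-C3 form, and they close the ring. The double bond C1-C3 drops to a single bond, and N9-N2 drops to a single bond as well. The formal charges on N2 and N4 are gone. The one group that is changed is the substituent on N9. In the methoxymethyl member it is joined through its methylene carbon, whose oxygen neighbour carries a methyl group; in the isopropyl member it is joined through the carbon that bears two methyl groups. On the left-hand side this group sits on the chain end N9; on the right-hand side it sits on the ring atom N9, an end of the new bond N9-C1.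

Only the level changes; the reaction energies stay electronic and in the gas phase; reactants and products keep the structures optimised at B3LYP-D3(BJ)/def2-SVP, at whichever level their energy is computed; two reaction energies within 1.0 kcal/mol of each other are too close to call; otherwise the more negative one is named as the lower; one definition serves both members: right-hand side less left-hand side, taken between the separate, relaxed molecules of the two sides.

At B3LYP-D3(BJ)/def2-SVP, -29.3 kcal/mol is computed as the reaction energy of the methoxymethyl member, -26.5 kcal/mol as that of the isopropyl member: a difference of 2.8 kcal/mol, and the methoxymethyl member lies lower.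

The methoxymethyl member's reaction energy at ωB97M-V/def2-TZVP amounts to -31.6 kcal/mol, the isopropyl member's to -30.0 kcal/mol: the methoxymethyl member is lower in reaction energy by 1.6 kcal/mol.

The difference, the isopropyl member's reaction energy less the methoxymethyl member's, is what a formal exchange would cost or give: the isopropyl member's reaction forwards together with the methoxymethyl member's backwards.

On going from B3LYP-D3(BJ)/def2-SVP to ωB97M-V/def2-TZVP the reaction energy of the methoxymethyl member shifts by -2.3 kcal/mol, the one of the isopropyl member by -3.5 kcal/mol; the difference reads +2.8 kcal/mol at B3LYP-D3(BJ)/def2-SVP and +1.6 kcal/mol at ωB97M-V/def2-TZVP and so changes by 1.2 kcal/mol.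

Within the class (490 counted pairs from 505 reactions), 0.4 kcal/mol is the median size of a difference's change, 2.9 kcal/mol that of a reaction energy's shift; in eight pairs out of ten the change is 0.9 kcal/mol or less; a lower member is named at B3LYP-D3(BJ)/def2-SVP in 350 pairs; at ωB97M-V/def2-TZVP that member stays lower in 297, gives way in 3, and the call is too close in 50; that count includes this pair.

For a pair of the class that was not counted, the difference at ωB97M-V/def2-TZVP can be put equal to the one at B3LYP-D3(BJ)/def2-SVP, a rule that is off by 0.9 kcal/mol or less eight times out of ten; the lower member stays the lower in 297 of 350 pairs that can be ranked; for a single reaction energy the median shift is 2.9 kcal/mol, two times the difference's 0.4 kcal/mol or more; whether either level is right in itself, these counts do not say.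

Carried over unchanged, this pair's difference would be off by 1.2 kcal/mol, outside the 0.9 kcal/mol allowed; and the methoxymethyl member keeps the lower reaction energy from B3LYP-D3(BJ)/def2-SVP to ωB97M-V/def2-TZVP.

How often such an estimate holds was counted on some computed cases of the class; for further cases it may hold less often.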